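The forecaster in this case saw the structures, the bonds that change, the level and the medium; it saw no number from the calculation. What follows concerns this one step only. The step as drawn is `CO/[CH:7]=[CH:5]\[CH:9]=[CH2:2].N#C[C:3]#[C:4]C#N>>CO[C@H:7]1[CH:5]=[CH:9][CH2:2][C:3](C#N)=[C:4]1C#N`.

As drawn, from left to right, this step is a Diels-Alder reaction with an alkyne as the dienophile.

Partner A is `[CH2:2]=[CH:9]/[CH:5]=[CH:7]\OC`, which bears C2, C5, C7 and C9, and partner B is `N#C[C:3]#[C:4]C#N`, which bears C3 and C4.

The chain of partner A runs C2, C9, C5, C7, with the methoxy group on C7, and C3 and C4 each carry a cyano group. Two new bonds form, C2-C3 and C7-C4, and they close a ring of six atoms. C2-C9 and C5-C7 each drop to a single bond, and C9-C5 rises to a double bond. The triple bond C3-C4 becomes a double bond.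

The forecaster reasoned that the oxygen lone pair would push density into the diene and that both cyano groups would pull density from the triple bond. It expected this polarity match to make the orbital interaction strong and to bring the barrier down beside that of an unactivated diene and alkyne pair. The forecaster thought that an alkyne would be a bit less eager than the corresponding alkene. It also thought that the cis placement of the methoxy group would add some cost. The forecaster inferred a single value for the barrier from these points.

For the forming bonds, the forecaster argued that the methoxy group would polarize the diene. It expected the largest share of the donating orbital on the remote terminus C2 and a lesser share on C7. The forecaster reasoned that the symmetric dienophile would leave any inequality to the diene alone. It expected C2-C3 to be appreciably shorter than C7-C4 at the transition state, and it named a value for each. The forecaster judged the ring formation strongly exothermic and expected an early transition state.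

Turning to the calculation, the path has a single stage. In what comes next, the setting, unless another is named: electronic energy, ωB97M-V/def2-TZVP//B3LYP-D3(BJ)/def2-SVP, the gas phase, with a barrier measured from the separated molecules. Across the whole step the calculation has a -66.2 kcal/mol reaction energy between the separate, relaxed molecules of the two sides, in electronic energy at ωB97M-V/def2-TZVP//B3LYP-D3(BJ)/def2-SVP in the gas phase. How high is the barrier on the way there? One set of structures, the saddle point and the minima on both sides as optimised at B3LYP-D3(BJ)/def2-SVP, gives a barrier in electronic energy above the separated molecules in the gas phase of 9.2 kcal/mol at B3LYP-D3(BJ)/def2-SVP, 11.3 kcal/mol at M06-2X/6-31G(d), 7.2 kcal/mol at PBE0-D3(BJ)/def2-SVP, 14.2 kcal/mol at ωB97X-D/6-311+G(d,p) and 14.5 kcal/mol at ωB97M-V/def2-TZVP. The blind forecast of 11.0 kcal/mol for the barrier in electronic energy above the separated molecules at ωB97M-V/def2-TZVP//B3LYP-D3(BJ)/def2-SVP in the gas phase was 3.5 kcal/mol too low.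

What does the saddle point cost each partner, and what does it return? The 16.5 kcal/mol of electronic energy to distort partner A, the 17.0 kcal/mol of electronic energy to distort partner B and the electronic interaction energy of -24.3 kcal/mol between them add up to the barrier of 9.2 kcal/mol in electronic energy above the separated molecules at B3LYP-D3(BJ)/def2-SVP in the gas phase. The frontier orbitals of the separate partners come next. Partner A has the HOMO of partner A at -5.6 eV at B3LYP-D3(BJ)/def2-SVP and the LUMO of partner A at -0.6 eV at B3LYP-D3(BJ)/def2-SVP. Partner B has the HOMO of partner B at -9.1 eV at B3LYP-D3(BJ)/def2-SVP and the LUMO of partner B at -3.3 eV at B3LYP-D3(BJ)/def2-SVP. The gap from the HOMO of partner B to the LUMO of partner A at B3LYP-D3(BJ)/def2-SVP, 8.5 eV, is larger than the gap from the HOMO of partner A to the LUMO of partner B at B3LYP-D3(BJ)/def2-SVP, 2.2 eV.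

Now the geometry of the saddle point. The optimised structure has a C2-C3 distance of 2.15 Å at the transition state. The forecast of 2.15 Å for C2-C3 was exactly right, which counts as a hit. The structure also has a C7-C4 distance of 2.50 Å. The forecast of 2.45 Å for C7-C4 was 0.05 Å too short, which counts as a hit. For comparison, the path ends with a C2-C3 distance of 1.51 Å at the product end of the path and a C7-C4 distance of 1.52 Å.

The electronic structure of the saddle point remains. Here the charges are IAO charges and the bond orders are of Wiberg's kind, in the IAO basis, at B3LYP-D3(BJ)/def2-SVP. Partner A has given up 0.33 e of charge at the transition state, and partner B has taken up 0.33 e of charge at the transition state. In the chain of partner A the computed structure has C9-C5 with a bond order of 1.38 at the transition state, C2-C9 with a bond order of 1.47 and C5-C7 with a bond order of 1.45. The two forming bonds stand as C2-C3 with a bond order of 0.37 and C7-C4 with a bond order of 0.19. How far have they come? C2-C3 has made 36% of its change in bond order, and C7-C4 has made 19% of its change in bond order. On average the two forming bonds stand at 28% of their change in bond order. On the position of the saddle point along the path, the blind forecast that the transition state would be early holds: the transition state is early.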